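I start with what sits on the reacting atoms in `[CH:9]#[N+:1][NH-:3].CC(=O)c1ccc(C[C:2]#[CH:8])cc1>>CC(=O)c1ccc(C[c:2]2[cH:9][n:1][nH:3][cH:8]2)cc1`. C9 carries one hydrogen and a triple bond to N1. N1 bears the positive charge. N3 stands next to it, with one hydrogen and the negative charge. On the other partner, C2 and C8 share a triple bond. C8 carries one hydrogen. C2 carries a methylene group, and that group leads to a benzene ring with an acetyl group in the para position. Now the bonds. C9-C2 forms. N3-C8 forms. The product has a five-membered ring of C2, C9, N1, N3 and C8. That settles the connectivity, so I can name the step.

The step drawn here, read from left to right, is a 1,3-dipolar cycloaddition of a nitrile imine to an alkyne.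

Three questions are open now. How high is the barrier of this one saddle point? How far does that number move when I change the kind of energy? How far does it move when I change the level on the same geometries?

I fix my reference. Unless something else is named, an energy here is an electronic energy at ωB97M-V/def2-TZVP on geometries from B3LYP-D3(BJ)/def2-SVP in the gas phase and a barrier is counted from the complex of the two partners. On that footing the calculation finds a barrier that comes to 15.1 kcal/mol in electronic energy above the complex of the two partners at ωB97M-V/def2-TZVP//B3LYP-D3(BJ)/def2-SVP in the gas phase.

I walk through the kinds of energy one at a time. Zero-point energy is the first stop, and here I get a barrier that comes to 15.3 kcal/mol in electronic energy with zero-point energy above the complex of the two partners at ωB97M-V/def2-TZVP//B3LYP-D3(BJ)/def2-SVP in the gas phase. Enthalpy is the next stop, and I write down a barrier that comes to 14.4 kcal/mol in enthalpy above the complex of the two partners at ωB97M-V/def2-TZVP//B3LYP-D3(BJ)/def2-SVP in the gas phase. Free energy comes then, and I note a barrier that comes to 17.2 kcal/mol in free energy (harmonic, 1 atm) above the complex of the two partners at ωB97M-V/def2-TZVP//B3LYP-D3(BJ)/def2-SVP in the gas phase. Next I change the treatment of the low modes, which leaves me with a barrier that comes to 16.5 kcal/mol in free energy (low modes after Grimme, 1 atm) above the complex of the two partners at ωB97M-V/def2-TZVP//B3LYP-D3(BJ)/def2-SVP in the gas phase.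

The standard state remains. The standard state of a free energy for a dissolved species is the reference concentration at which each species is counted. With that reference, the harmonic treatment gives a barrier that comes to 17.2 kcal/mol in free energy (harmonic, 1 M) above the complex of the two partners at ωB97M-V/def2-TZVP//B3LYP-D3(BJ)/def2-SVP in the gas phase. The low-mode treatment gives a barrier that comes to 16.5 kcal/mol in free energy (low modes after Grimme, 1 M) above the complex of the two partners at ωB97M-V/def2-TZVP//B3LYP-D3(BJ)/def2-SVP in the gas phase.

The kinds of energy are done. Now I keep the geometries and change the level. With the saddle point and the minima on both sides kept as optimised at B3LYP-D3(BJ)/def2-SVP, the barrier in electronic energy above the complex of the two partners in the gas phase comes to 14.0 kcal/mol at B3LYP-D3(BJ)/def2-SVP, 15.4 kcal/mol at M06-2X/6-311+G(d,p), 14.6 kcal/mol at M06-2X/6-31G(d), 16.1 kcal/mol at ωB97X-D/def2-SVP and 15.1 kcal/mol at ωB97M-V/def2-TZVP.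

I take each shift in turn, against the level of the geometries. Going from B3LYP-D3(BJ)/def2-SVP to M06-2X/6-31G(d)//B3LYP-D3(BJ)/def2-SVP, in electronic energy in the gas phase, moves the barrier, counted from the complex of the two partners, by 0.6 kcal/mol: the two values count as about the same. Next, going from B3LYP-D3(BJ)/def2-SVP to M06-2X/6-311+G(d,p)//B3LYP-D3(BJ)/def2-SVP, in electronic energy in the gas phase, raises the barrier, counted from the complex of the two partners, by 1.4 kcal/mol. And going from B3LYP-D3(BJ)/def2-SVP to ωB97X-D/def2-SVP//B3LYP-D3(BJ)/def2-SVP, in electronic energy in the gas phase, raises the barrier, counted from the complex of the two partners, by 2.1 kcal/mol.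

Where does the step lead? The path has a -101.6 kcal/mol reaction energy in electronic energy between the minima at the two ends of the path at B3LYP-D3(BJ)/def2-SVP in the gas phase. It also has a -104.4 kcal/mol reaction energy in electronic energy between the minima at the two ends of the path at ωB97M-V/def2-TZVP//B3LYP-D3(BJ)/def2-SVP in the gas phase.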